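At the saddle point the reacting atoms close a ring of six atoms, and all the bond changes of this step run within it. The starting molecule is `N[CH:1](C[C:3](=O)[NH2:8])[OH:9]`. C1 carries an amino group, the hydrogen H1 and the hydroxyl oxygen O9, which holds H9. One methylene group links C1 to the amide carbon C3, which bears the amino nitrogen N8. Two hydrogens change places. H1 passes from carbon to carbon: C1-H1 breaks and C3-H1 forms. H9 passes from oxygen to nitrogen: O9-H9 breaks and N8-H9 forms. The bond C3-N8 breaks, so N8 departs with H9 as ammonia, `N`. C1-O9 rises to a double bond. What remains is `N[C:1](=[O:9])C[CH:3]=O`: C1 is now an amide carbon and C3 an aldehyde carbon.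

The saddle point and the minima on both sides were optimised at B3LYP-D3(BJ)/def2-SVP, and every other level enters as a single point on those geometries. How high is the barrier for moving two hydrogens and releasing ammonia in the same step? How does the number differ from level to level? A convention comes before any energy: unless something else is named, an energy here is an electronic energy at B3LYP-D3(BJ)/def2-SVP in the gas phase, and a barrier is counted from the minimum at the reactant end of the path. For the geometry's own level the result is a barrier in electronic energy above the minimum at the reactant end of the path at B3LYP-D3(BJ)/def2-SVP in the gas phase that comes to 56.4 kcal/mol. The two ends of the path are separated by a 2.7 kcal/mol reaction energy in electronic energy between the minima at the two ends of the path at B3LYP-D3(BJ)/def2-SVP in the gas phase. Next, the same level with its dispersion term left out yields a barrier in electronic energy above the minimum at the reactant end of the path at B3LYP/def2-SVP//B3LYP-D3(BJ)/def2-SVP in the gas phase that comes to 57.7 kcal/mol. As for the term itself, at B3LYP-D3(BJ)/def2-SVP, in electronic energy, the D3(BJ) dispersion term lowers the barrier, counted from the minimum at the reactant end of the path, by 1.3 kcal/mol. Here the reaction comes with a 1.5 kcal/mol reaction energy in electronic energy between the minima at the two ends of the path at B3LYP/def2-SVP//B3LYP-D3(BJ)/def2-SVP in the gas phase. The remaining level has a barrier in electronic energy above the minimum at the reactant end of the path at ωB97M-V/def2-TZVP//B3LYP-D3(BJ)/def2-SVP in the gas phase that comes to 63.8 kcal/mol. It also has a 3.9 kcal/mol reaction energy in electronic energy between the minima at the two ends of the path at ωB97M-V/def2-TZVP//B3LYP-D3(BJ)/def2-SVP in the gas phase. Going from B3LYP-D3(BJ)/def2-SVP to ωB97M-V/def2-TZVP//B3LYP-D3(BJ)/def2-SVP, in electronic energy in the gas phase, raises the barrier, counted from the minimum at the reactant end of the path, by 7.4 kcal/mol.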